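The methoxy member: `C/[N+:3]([CH2-:8])=[CH:4]\C#N.CO[CH:5]=[CH2:7]>>CO[C@H:5]1[C@@H:4](C#N)[N:3](C)[CH2:8][CH2:7]1`. The methyl member: `C/[N+:3]([CH2-:8])=[CH:4]\C#N.C[CH:5]=[CH2:7]>>C[N:3]1[CH2:8][CH2:7][C@H:5](C)[C@@H:4]1C#N`. One class holds both reactions shown: taken from left to right as drawn, either one is a 1,3-dipolar cycloaddition of an azomethine ylide to an alkene.

The single change between the two reactions is the group on C5: a methoxy group in the methoxy member, a methyl group in the methyl member. The left-hand side of each holds two molecules. One is the azomethine ylide, identical in both members: N3 carries a formal positive charge, a methyl group, a double bond to C4 and a single bond to C8, a methylene end with a formal negative charge; C4 bears the cyano group. The other is the alkene, with a double bond C5-C7 between the terminal methylene carbon C7 and C5, which bears the changed group. The right-hand side of each holds one neutral molecule with a saturated five-membered ring containing one nitrogen. Its ring atoms run N3, C4, C5, C7, C8. Two bonds are new, C4-C5 and C8-C7. C5-C7 drops to a single bond, the double bond between N3 and C4 is a single bond on the right-hand side, and both formal charges are gone. The changed group sits on C5 on both sides, directly on an atom whose bonds change: on an alkene carbon at the left, on a ring carbon at the right, bonded there to C4 and C7.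

For both members the reaction energy is taken between the separate, relaxed molecules of the two sides, right-hand side less left-hand side; only the medium changes; the reaction energies stay electronic and at B3LYP-D3(BJ)/def2-SVP; two reaction energies within 1.0 kcal/mol of each other are too close to call; otherwise the more negative one is named as the lower; the same structures, those optimised in the gas phase, are used in both media. The methoxy member's reaction energy in the gas phase amounts to -53.4 kcal/mol, the methyl member's to -56.8 kcal/mol; the methyl member's reaction energy is the lower of the two, by 3.4 kcal/mol. Taken in a conductor-like polarizable continuum model of toluene, the reaction energy is -51.1 kcal/mol in the methoxy member's case and -54.5 kcal/mol in the methyl member's; the difference comes to 3.4 kcal/mol, and the lower value belongs to the methyl member. On paper, the methyl member's reaction forwards and the methoxy member's backwards add up to an exchange, whose energy is the methyl member's reaction energy less the methoxy member's. The methoxy member's reaction energy shifts by +2.3 kcal/mol between the gas phase and the conductor-like model of toluene; the methyl member's shifts by +2.3 kcal/mol: the difference stays at -3.4 kcal/mol, the same to the tenth. In this class, where 381 pairs of 354 reactions are counted, this change of medium shifts a reaction energy by 2.3 kcal/mol and the difference within a pair by 0.3 kcal/mol, median sizes; in eight pairs out of ten the difference changes by at most 0.5 kcal/mol; a lower member can be named in the gas phase in 298 pairs: in the conductor-like model of toluene the same member is lower in 288, the other in none, and the call is too close in 10; that count includes this pair. For one more pair from the class, the difference in the conductor-like model of toluene can be put equal to the one in the gas phase, a rule that is off by 0.5 kcal/mol or less eight times out of ten; of the 298 ranked pairs the ranking survives in 288; single reaction energies are shifted at least twice as much, 2.3 kcal/mol against 0.3 kcal/mol in the median; the counts compare one setting with the other and give no verdict on the continuum model. In this pair the difference is the same to the tenth at both settings, within the rule's 0.5 kcal/mol; and the methyl member keeps the lower reaction energy from the gas phase to the conductor-like model of toluene.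

How often such an estimate holds was counted on some computed cases of the class; for further cases it may hold less often.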